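Here is the step, and your eye goes straight to the groups around the reacting atoms: `C/C(=[C-:8]\N)[N+:6](C)(C)[CH3:5]>>C/C(=[C:8](\N)[CH3:5])[N:6](C)C`. This step is classed by the bonds that change in it: a carbon-carbon bond forms and a carbon-nitrogen bond breaks; the other members are steps that start from one molecule, taken from a public data set and computed anew, that share this pattern. The class takes in which changing bonds share an atom and leaves out all else in a structure; in size the members go up to 10 non-hydrogen atoms.

What sits at N6? It carries a formal plus charge and four carbons: three methyl groups, one of which is C5, and an alkene carbon. That alkene carbon bears a methyl group of its own, and its double bond runs to C8. And what sits at C8? It carries a formal minus charge, and its one substituent is an amino group. The reactant is a single molecule, neutral overall, with its two formal charges on different atoms. What links the two charged atoms? One alkene carbon: N6 and C8 are each bonded to that atom and not to each other. Which atom do the changing bonds share? It is C5, the methyl carbon on N6. In the same step C5-N6 breaks and C5-C8 forms. What is new in the product? The new bond is C5-C8: C8 bears the methyl group C5 beside its amino group, N6 is a neutral dimethylamino nitrogen, and neither atom has a formal charge.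

Electronic energies in the gas phase, barriers from the minimum at the reactant end of the path; both levels on geometries from B3LYP-D3(BJ)/def2-SVP. From M06-2X/def2-TZVP to ωB97M-V/def2-TZVP this step's barrier goes from 38.4 kcal/mol to 37.5 kcal/mol: by -0.9 kcal/mol. That move has a median of -0.4 kcal/mol in its class (155 steps computed alike) and runs from -1.3 kcal/mol to +1.2 kcal/mol in eight of ten: this step lies inside that span. In the median the class hardly moves, by -0.4 kcal/mol: what matters is the allowance; what carries over to a next step computed alike is the barrier at M06-2X/def2-TZVP plus the class's median, with an allowance of 1.6 kcal/mol, as an estimate of the barrier at ωB97M-V/def2-TZVP: the sum lay that near in eight of ten or more of the steps counted. Left as it stands, this step's 38.4 kcal/mol at M06-2X/def2-TZVP lies 0.9 kcal/mol from its barrier at ωB97M-V/def2-TZVP; the sum with the median, 38.0 kcal/mol, is 0.5 kcal/mol off, within the allowance. This step belongs to the 155 steps counted.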